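`C/[N:7]=[C:5](\C1OCCO1)[O:6][c:2]1ccccc1>>C[N:7]([C:5](C1OCCO1)=[O:6])[c:2]1ccccc1`

`CC/[C:5](=[N:7]\C)[O:6][c:2]1ccccc1>>CC[C:5]([N:7](C)[c:2]1ccccc1)=[O:6]`

Taken from left to right as drawn, the one reaction is a Chapman rearrangement and so is the other.

The one change between the two structures lies on C5: the 1,3-dioxolan-2-yl member carries there a five-membered ring with two oxygen atoms, bonded to C5 through the ring carbon that stands between those oxygens, and the ethyl member carries an ethyl group. On the left-hand side of each reaction stands an aryl imidate: C5 is double-bonded to N7, which bears a methyl group, and singly bonded to O6, and O6 links C5 to C2, a carbon of the phenyl ring. On the right-hand side stands a tertiary amide, in which the phenyl ring is attached to N7, and O6 is a carbonyl oxygen on C5. The bond C2-N7 is new on the right-hand side, and C2-O6 is gone. O6-C5 rises to a double bond, and C5-N7 drops to a single bond. In each member, the varied group sits directly on C5, an atom whose bonds change, on both sides of the reaction. It is next to O6 and N7, each of which is bonded to C5 on both sides. C5 is separated from C2 by O6 on the left-hand side and by N7 on the right-hand side.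

In the solvent model no structure is relaxed again: reactants and products stand as optimised in the gas phase; right-hand side less left-hand side, taken between the reactant and the product, each at its lowest located minimum: that is either member's reaction energy; what is compared throughout is the electronic reaction energy at B3LYP-D3(BJ)/def2-SVP; reaction energies are ranked with their signs, the more negative being the lower, and not ranked at 1.0 kcal/mol or less apart.

The 1,3-dioxolan-2-yl member's reaction energy in the gas phase amounts to -23.7 kcal/mol, the ethyl member's to -22.1 kcal/mol; the two differ by 1.6 kcal/mol, with the 1,3-dioxolan-2-yl member the lower.

The 1,3-dioxolan-2-yl member has a reaction energy of -23.9 kcal/mol in a conductor-like polarizable continuum model of toluene, the ethyl member one of -22.8 kcal/mol, so that the 1,3-dioxolan-2-yl member lies 1.1 kcal/mol lower.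

On paper, the ethyl member's reaction forwards and the 1,3-dioxolan-2-yl member's backwards add up to an exchange, whose energy is the ethyl member's reaction energy less the 1,3-dioxolan-2-yl member's.

From the gas phase to the conductor-like model of toluene, -0.2 kcal/mol is the shift of the 1,3-dioxolan-2-yl member's reaction energy and -0.7 kcal/mol that of the ethyl member's; with its sign, the difference is +1.6 kcal/mol before and +1.1 kcal/mol after the change, 0.5 kcal/mol apart.

In this class, where 178 pairs of 132 reactions are counted, a pair's difference changes by a median of 0.2 kcal/mol, against 0.7 kcal/mol for a reaction energy alone, both as sizes; in eight pairs out of ten the change is 0.5 kcal/mol or less; a lower member is named in the gas phase in 67 pairs; in the conductor-like model of toluene that member stays lower in 53, gives way in none, and the call is too close in 14; this pair is part of that count.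

For one more pair from the class, carry the difference in the gas phase over unchanged; eight times out of ten the difference in the conductor-like model of toluene lies within 0.5 kcal/mol of that; the ranking is kept in 53 of 67 ranked pairs; one reaction energy alone shifts by 0.7 kcal/mol in the median, at least double the 0.2 kcal/mol of a difference; what is measured is the change of medium, not the error of the continuum model.

This pair: a change of 0.5 kcal/mol in the difference, within the 0.5 kcal/mol that covers eight pairs in ten; and the 1,3-dioxolan-2-yl member keeps the lower reaction energy from the gas phase to the conductor-like model of toluene.

How often such an estimate holds was counted on some computed cases of the class; for further cases it may hold less often.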